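A: Begin with what the forecaster could see. It had the ring `N[C:7]1(O)[CH2:8][NH:1][NH:3][CH2:9]1`, the two fragments `[H]/[N:1]=[NH+:3]/[CH2-:9]` and `N[C:7](O)=[CH2:8]`, the list of bonds that change, and the method. It had no energy, no length and no bond order from the calculation.

B: Then read the drawing for me. What has to happen?

A: The ring has five atoms: C7, C8, N1, N3 and C9. C7 carries an amino group and a hydroxyl group. C7-C9 breaks and C8-N1 breaks. That leaves a three-atom fragment of N1, N3 and C9 in which N1-N3 rises to a double bond, drawn with a positive formal charge on N3 and a negative one on C9, and a two-carbon fragment in which C7-C8 rises to a double bond. No hydrogen moves.

B: How did the forecaster get from there to a barrier?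

A: The forecaster reasoned that a charge-separated fragment should lie high above the saturated ring. It thought the ring-forming direction would cost something as well. The opening barrier was therefore expected to be the climb to the fragments plus that extra cost.

B: And the place of the saddle point on the path?

A: The forecaster argued that a strongly uphill fragmentation should have a transition state resembling the products. Both breaking bonds were expected to be considerably stretched there.

B: Did it treat the two bonds alike?

A: No. The forecaster thought the amino and hydroxyl groups on C7 should accommodate positive character there, with negative character building on C9. It reasoned that this should make the carbon-carbon bond the weaker of the two. The carbon-carbon bond was expected to be the longer one at the saddle point, and the carbon-nitrogen bond was expected to be only partly broken.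

B: Geometry, then. Where does the carbon-carbon bond start?

A: The calculation gives C7-C9 measuring 1.56 Å at the reactant end of the path. The saddle point has C7-C9 measuring 2.23 Å at the transition state. On that distance: the forecast of 2.30 Å for C7-C9 came out 0.07 Å too long, which counts as a hit.

B: And the carbon-nitrogen bond?

A: The calculation gives C8-N1 measuring 1.46 Å at the reactant end of the path, and then C8-N1 measuring 2.26 Å at the transition state. On that distance: the forecast of 2.00 Å for C8-N1 came out 0.26 Å too short.

B: Lengths of unlike bonds are awkward to set side by side. What do the bond orders say?

A: A convention beforehand: bond orders are Wiberg bond orders in the IAO basis and charges are IAO charges. With that, the bond order of C7-C9 at the transition state, 0.34, and that of C8-N1, 0.35, are about the same. In terms of progress, C8-N1 and C7-C9 are about equally far along at the transition state.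

B: What of the bonds that stay in the fragments?

A: The calculation gives a bond order of 1.49 for C7-C8 at the transition state. In the three-atom fragment it gives a bond order of 1.33 for C9-N3 and a bond order of 1.29 for N1-N3.

B: Is it a proper saddle point, and what moves in its mode?

A: It has a single imaginary frequency of 464i cm-1. Within that motion, of the stretching of the two breaking bonds in the imaginary mode, C7-C9 makes up 63%. Along the whole way, the path runs in one stage.

B: How far along does the saddle point sit?

A: By the calculation, on average the two breaking bonds stand at 65% of their change in bond order at the transition state. On its position: the blind forecast that the transition state would be late holds: the saddle point is late.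

B: Now the energies. What are they counted from?

A: Here energies are given in electronic energy at B3LYP-D3(BJ)/def2-SVP in the gas phase, unless something else is named, and a barrier is counted from the minimum at the reactant end of the path. For the climb to the fragments the calculation gives a reaction energy of 30.9 kcal/mol in electronic energy between the minima at the two ends of the path at B3LYP-D3(BJ)/def2-SVP in the gas phase.

B: And the height of the saddle point itself?

A: The calculation gives a 53.9 kcal/mol barrier in electronic energy above the minimum at the reactant end of the path at B3LYP-D3(BJ)/def2-SVP in the gas phase. On that height: the blind forecast of 45.0 kcal/mol for the barrier in electronic energy above the minimum at the reactant end of the path at B3LYP-D3(BJ)/def2-SVP in the gas phase came out 8.9 kcal/mol too low. On the same geometries the more reliable ωB97M-V/def2-TZVP gives this step a barrier of 63.9 kcal/mol. For steps of this kind ωB97M-V/def2-TZVP puts the reaction energy about 8 kcal/mol higher than B3LYP-D3(BJ)/def2-SVP does, which would make it about +39 kcal/mol for this step.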